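Tert-butyl member: `CO[C:1]1=[C:6](C(C)(C)C)[CH2:9][C:7](=O)[O:4][CH2:2]1>>CO[C:1]([C:6](C(C)(C)C)=[CH2:9])=[CH2:2].O=[C:7]=[O:4]`. Trimethylsiloxy member: `CO[C:1]1=[C:6](O[Si](C)(C)C)[CH2:9][C:7](=O)[O:4][CH2:2]1>>CO[C:1]([C:6](O[Si](C)(C)C)=[CH2:9])=[CH2:2].O=[C:7]=[O:4]`. The two reactions shown share their class: either one, taken from left to right as drawn, is a retro-hetero-Diels-Alder loss of carbon dioxide from a 3,6-dihydro-2-pyranone to a diene.

Same in both: one six-membered ring on the left-hand side, two molecules on the right-hand side, one of them carbon dioxide. The other right-hand molecule is the open-chain diene, with C2, C1, C6 and C9 as its four-carbon backbone. Two ring bonds are gone: C9-C7 breaks and C2-O4 breaks. C7 and O4 belong to the carbon dioxide on the right-hand side. C9-C6 rises to a double bond, C1-C2 rises to a double bond, and O4-C7 rises to a double bond. C6-C1, the ring double bond on the left-hand side, drops to a single bond.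

The one changed group is the substituent on C6. The tert-butyl member has a tert-butyl group there, joined through its central carbon; the trimethylsiloxy member has a trimethylsiloxy group, joined through oxygen. On both sides, then, the group stands directly on an atom whose bonds change: on the left-hand side C6 is a ring carbon, on the right-hand side an inner carbon of the diene. The two broken bonds lie further off: C9-C7 runs from C9, a neighbour of C6, and C2-O4 from C2, a neighbour of C1.

The reaction energies compared are electronic ones, for the gas phase; the same structures, those optimised at B3LYP-D3(BJ)/def2-SVP, are used at both levels; for both members the reaction energy is taken between the separate, relaxed molecules of the two sides, right-hand side less left-hand side; two reaction energies within 1.0 kcal/mol of each other are too close to call; otherwise the more negative one is named as the lower. The tert-butyl member's reaction energy at B3LYP/def2-SVP amounts to -6.0 kcal/mol, the trimethylsiloxy member's to -7.4 kcal/mol: a difference of 1.4 kcal/mol, and the trimethylsiloxy member lies lower. For the reaction energy at B3LYP-D3(BJ)/def2-SVP the calculation returns -1.6 kcal/mol for the tert-butyl member and -2.1 kcal/mol for the trimethylsiloxy member: a difference of 0.5 kcal/mol, too close to call. The difference, the trimethylsiloxy member's reaction energy less the tert-butyl member's, is what a formal exchange would cost or give: the trimethylsiloxy member's reaction forwards together with the tert-butyl member's backwards. On going from B3LYP/def2-SVP to B3LYP-D3(BJ)/def2-SVP the reaction energy of the tert-butyl member shifts by +4.4 kcal/mol, the one of the trimethylsiloxy member by +5.3 kcal/mol; that takes the difference from -1.4 kcal/mol to -0.5 kcal/mol: a change of 0.9 kcal/mol. In this class, where 387 pairs of 306 reactions are counted, this change of level shifts a reaction energy by 4.5 kcal/mol and the difference within a pair by 0.4 kcal/mol, median sizes; in eight pairs out of ten the difference changes by at most 0.9 kcal/mol; a lower member can be named at B3LYP/def2-SVP in 276 pairs: at B3LYP-D3(BJ)/def2-SVP the same member is lower in 258, the other in none, and the call is too close in 18; this pair was itself counted. Looking ahead to the next pair of this class, carry the difference at B3LYP/def2-SVP over unchanged; eight times out of ten the difference at B3LYP-D3(BJ)/def2-SVP lies within 0.9 kcal/mol of that; the lower member stays the lower in 258 of 276 pairs that can be ranked; for a single reaction energy the median shift is 4.5 kcal/mol, two times the difference's 0.4 kcal/mol or more; the accuracy of either level is not what these counts test. In this pair the difference changes by 0.9 kcal/mol, within the rule's 0.9 kcal/mol; and a ranking is possible at B3LYP/def2-SVP (the trimethylsiloxy member lower) but not at B3LYP-D3(BJ)/def2-SVP.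

How often such an estimate holds was counted on some computed cases of the class; for further cases it may hold less often.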